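`CC(C)(C)[CH2:3][S:6][S@@:4](C)=[O:5]`

Which bonds change when this thiosulfinate comes apart, and what barrier does the calculation give for it?

C3 carries a tert-butyl group and S4 a methyl group in the step as drawn: `CC(C)(C)[CH2:3][S:6][S@@:4](C)=[O:5]>>C[S:4][OH:5].CC(C)(C)[CH:3]=[S:6]`. As drawn, from left to right, this step is a syn elimination of a thiosulfinate over five centres, giving a thiocarbonyl compound and a sulfenic acid. The reactant `C[S@@:4](=[O:5])[S:6][CH2:3]C(C)(C)C` is a thiosulfinate: a chain runs from the methylene carbon C3 through S6 to S4, which bears a doubly bonded oxygen, O5, and is a stereocentre as drawn. H3 is one of the two hydrogens on C3. H3 passes from C3 to O5: the H3-C3 bond breaks and the H3-O5 bond forms. The S6-S4 bond breaks too. C3-S6 rises to a double bond, and S4-O5 drops to a single bond. At the saddle point, H3, C3, S6, S4 and O5 form a ring of five atoms. The products are the sulfenic acid `C[S:4][OH:5]`, with its hydroxyl group on S4, and the thiocarbonyl compound `CC(C)(C)[CH:3]=[S:6]`, in which C3 bears a single hydrogen.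

Nothing was optimised in a solvent model: the gas-phase geometries are kept, and the energy in such a model is computed on them as they are; barriers are heights above the reactant at its lowest located minimum; barriers are told in electronic energy, at B3LYP-D3(BJ)/def2-SVP. For this step the calculation gives a barrier of 17.7 kcal/mol in a conductor-like polarizable continuum model of acetonitrile and of 17.1 kcal/mol in the SMD (solvation model based on density) continuum model of acetonitrile: the change of model shifts the barrier by -0.6 kcal/mol. In the class as counted, 89 steps, a median shift of -0.5 kcal/mol is found, and a span of -0.7 kcal/mol to -0.3 kcal/mol for eight of ten; this step belongs to those counted and lies within that span. Where a further step of this class comes in, its barrier in the conductor-like model of acetonitrile less 0.5 kcal/mol stands for the one in the SMD model of acetonitrile; the margin that goes with the estimate is 0.2 kcal/mol (so far does the span reach from its median); the margin is as wide as the shift scatters in the class and says nothing of a model's accuracy. Taking this step as the case, 17.7 kcal/mol less 0.5 kcal/mol is 17.2 kcal/mol; computed in the SMD model of acetonitrile, the barrier is 17.1 kcal/mol; the two lie 0.1 kcal/mol apart, inside the margin; the barrier in the conductor-like model of acetonitrile, left as it is, lies 0.6 kcal/mol from the value computed in the SMD model of acetonitrile. The def2-SVP basis is too small for the bonds of oxidised sulfur. On the same geometries the more reliable ωB97M-V/def2-TZVP puts this step's gas-phase barrier 10.8 kcal/mol higher than B3LYP-D3(BJ)/def2-SVP does.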